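Groups on the reacting atoms, as drawn. In `Clc1ccc([C:4]#[N+:9][S-:7])cc1`, C4 carries a phenyl ring with chlorine para to the point of attachment, and a triple bond joins C4 to N9. N9 bears the formal positive charge. S7, at the far end of this three-atom chain, bears the formal negative charge and has no other substituent. This molecule is para-chlorobenzonitrile sulfide. The partner, `CCO[C:1]#[CH:3]`, is ethoxyacetylene: C1 and C3 are joined by a triple bond, C1 carries the ethoxy group through its oxygen, and C3 carries a hydrogen and nothing else.

The whole change is `Clc1ccc([C:4]#[N+:9][S-:7])cc1.CCO[C:1]#[CH:3]>>CCO[c:1]1[c:4](-c2ccc(Cl)cc2)[n:9][s:7][cH:3]1`. At the carbon end of the chain, C4-C1 forms, joining the carbon that bears the aryl ring to the carbon that bears the ethoxy group. At the sulfur end, S7-C3 forms, joining sulfur to the carbon that bears the hydrogen. C4-N9 is a triple bond in the reactant as drawn and a ring bond in the product. C1-C3 makes the same change from triple bond to ring bond. The drawn structures show no bond breaking outright.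

The product, `CCO[c:1]1[cH:3][s:7][n:9][c:4]1-c1ccc(Cl)cc1`, is an isothiazole: a five-membered ring with sulfur and nitrogen as neighbours. Going round the ring, the atoms run C1, C4, N9, S7, C3 and back to C1. The para-chlorophenyl group stays on C4, which is now bonded to N9 and C1. The ethoxy group stays on C1, and the hydrogen stays on C3, which lies between C1 and S7. So the aryl and ethoxy groups end up on neighbouring ring carbons, and the ring's one hydrogen sits on the carbon bonded to sulfur. The formal charges of the reactant are gone from the product as drawn.

As drawn, this reaction is a 1,3-dipolar cycloaddition of a nitrile sulfide to an alkyne; a card of that class is counted over 59 such reactions that we have computed ourselves, each with a path that joins its two ends; all of them are computed here along the path that bonds the substituted carbon of the alkyne to the carbon end of the dipole, and vary in the group on the nitrile sulfide's carbon and in the group on the triple bond; this reaction, of which the same holds, is not among them. A barrier counts from the separated molecules; all energies are electronic, at ωB97M-V/def2-TZVP//B3LYP-D3(BJ)/def2-SVP in the gas phase. Eight of ten barriers of the card lie between 5.0 kcal/mol and 13.3 kcal/mol; the median, 6.8 kcal/mol, is the estimate for this reaction. As an estimate for a member left out, the median of the others has a mean absolute error of 3.2 kcal/mol; for 37% of the members it lies within two kcal/mol. This reaction's barrier from the calculation itself is 12.1 kcal/mol. Against the card's middle eight tenths this barrier lies inside the span. The estimate is 5.3 kcal/mol too low; this miss is larger than the card's mean error, 3.2 kcal/mol. At the saddle point, for C4-C1 eight of ten of the card's reactions have 2.31 Å to 2.45 Å; their median, the estimate, is 2.40 Å, and the calculation gives 2.30 Å, 0.10 Å from it; for S7-C3 eight of ten of the card's reactions have 2.55 Å to 2.75 Å; their median, the estimate, is 2.65 Å, and the calculation gives 2.74 Å, 0.09 Å from it. S7-C3 is the longer of the two forming bonds in the card's estimate and in the calculation alike. Judged by how far the bond changes have come, the transition state is early.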